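The structures as drawn place every change at a distance from the reacting atoms. In `C[C:8](C)=[N+:2]=[N-:3].CC(=O)N(C)C[C:9]#[CH:1]>>CC(=O)N(C)C[C:9]1=[CH:1][C:8](C)(C)[N:2]=[N:3]1`, the diazo carbon C8 bears two methyl groups, while the alkyne has a hydrogen on its terminal carbon C1 and a methylene on its internal carbon C9. The diazo compound `C[C:8](C)=[N+:2]=[N-:3]` is the same in both members. The alkyne `[CH:1]#[C:9]CN(C)C(C)=O` carries the acetyl(methyl)amino group on that methylene, and the alkyne `[CH:1]#[C:9]CC(C)(C)C` carries a tert-butyl group in the same place. Between the group and C9 stands the methylene, and neither the group nor the methylene gains a bond. Two bonds form, C8-C1 and N3-C9, and a five-membered ring closes. Neither C8 nor C1 carries anything that differs between the members.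

With the methylene in between, neither group could conjugate with the triple bond, so any electronic effect should be weak. The forecaster reasoned that the amide nitrogen would withdraw electrons slightly through the methylene. That withdrawal should lower the orbital energies of the alkyne a little and make it a better partner for a nucleophilic diazo compound. The tert-butyl group was thought to be weakly donating. The forecaster concluded that the acetyl(methyl)amino member would have the lower barrier, and that the gap would be small.

Here the level is ωB97M-V/def2-TZVP//B3LYP-D3(BJ)/def2-SVP in the gas phase, energies are told in electronic energy and a barrier is measured from the separated molecules, save where something else is named. Concerning the order of the two members, the blind forecast that the acetyl(methyl)amino member would have the lower barrier holds: the barrier in electronic energy above the separated molecules at ωB97M-V/def2-TZVP//B3LYP-D3(BJ)/def2-SVP in the gas phase for the acetyl(methyl)amino member, 9.7 kcal/mol, is lower than that for the tert-butyl member, 12.6 kcal/mol. The blind forecast of 1.5 kcal/mol for the gap by which the acetyl(methyl)amino member would lie below the other, both barriers taken in electronic energy above the separated molecules at ωB97M-V/def2-TZVP//B3LYP-D3(BJ)/def2-SVP in the gas phase, came out 1.4 kcal/mol too small, which counts as a hit. The barrier in electronic energy above the separated molecules at ωB97M-V/def2-TZVP//B3LYP-D3(BJ)/def2-SVP in the gas phase of the tert-butyl member lies 2.9 kcal/mol above that of the acetyl(methyl)amino member.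

The bond orders are of Wiberg's kind, in the IAO basis and the charges are IAO charges, at B3LYP-D3(BJ)/def2-SVP. At the saddle points, the transition state is early in both members. The atom that carries the methylene is C9. At that atom the calculation has C9 with a charge of -0.08 e at the transition state of the acetyl(methyl)amino member, beside C9 with a charge of -0.06 e at the transition state of the tert-butyl member. The two members are about the same in the mean share of their change in bond order that the two forming bonds have made, the charge on C8, the charge on N3, the charge on C1 and the synchronicity, all at the transition state.

Where the step ends, the reaction energy in electronic energy between the separate, relaxed molecules of the two sides at ωB97M-V/def2-TZVP//B3LYP-D3(BJ)/def2-SVP in the gas phase for the acetyl(methyl)amino member, -62.8 kcal/mol, is lower than that for the tert-butyl member, -59.6 kcal/mol. Beside the barriers already named stands a second pair: the barrier in electronic energy above the separated molecules at B3LYP-D3(BJ)/def2-SVP in the gas phase for the acetyl(methyl)amino member, 7.0 kcal/mol, is lower than that for the tert-butyl member, 9.9 kcal/mol.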